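`C[N:4]([SiH3:8])[C:5](c1ccco1)=[O:9]`

What stands on each side of this step, and which bonds differ between the two sides?

A methyl group and a silyl group sit on N4 and a furan ring sits on C5 in the molecule on the left, `C[N:4]([SiH3:8])[C:5](c1ccco1)=[O:9]`, and the molecule on the right is `C/[N:4]=[C:5](\c1ccco1)[O:9][SiH3:8]`.

The step drawn here, read from left to right, is a 1,3-shift of a silyl group from nitrogen to oxygen.

The molecule on the left is a furan carboxamide. N4 has three partners: the methyl carbon, Si8 and C5. C5 also has three partners: N4, O9 through a double bond, and the furan carbon next to the ring oxygen. The molecule on the right is a silyl imidate. Here N4 has two partners, the methyl carbon and C5, and O9 links C5 to Si8. Si8 carries three hydrogens. Si8-O9 is the new bond on the product side, and Si8-N4 is lost. N4-C5 rises to a double bond, and C5-O9 drops to a single bond. Every atom of both molecules is drawn without a formal charge.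

The comparison is of electronic energies in the gas phase; a reaction energy is the difference between the reactant and the product, each at its lowest located minimum; the two levels differ in how the energy is computed, not in the structures: the geometries are those of B3LYP-D3(BJ)/def2-SVP.

For this step the calculation gives a reaction energy of 5.0 kcal/mol at B3LYP-D3(BJ)/def2-SVP and of 3.2 kcal/mol at ωB97M-V/def2-TZVP; that is a shift of -1.8 kcal/mol.

Within the class, over 198 counted steps, the shift has a median of -1.7 kcal/mol, eight of ten from -2.9 kcal/mol to -1.3 kcal/mol; this step, one of those counted, lies inside that span.

Given a further step of the class, the reaction energy at ωB97M-V/def2-TZVP is estimated as the one at B3LYP-D3(BJ)/def2-SVP less 1.7 kcal/mol, usually to within 1.2 kcal/mol, that span's farthest reach from its median; the margin tells how well the one level can stand in for the other in this class, not how accurate either is.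

Applied to this step, the rule turns 5.0 kcal/mol into 3.3 kcal/mol (less 1.7 kcal/mol); at ωB97M-V/def2-TZVP the calculation gives 3.2 kcal/mol; the two values lie 0.1 kcal/mol apart, inside the margin.

How often such an estimate holds was counted on some computed cases of the class; for further cases it may hold less often.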